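Look at what sits on the reacting atoms in the reaction as drawn: `CO[B:8](OC)[CH2:9]/[CH:4]=[CH:3]\C.FC[CH:1]=[O:6]>>CO[B:8](OC)[O:6][C@H:1](CF)[C@H:3](C)[CH:4]=[CH2:9]`. B8 carries two methoxy groups and the methylene carbon C9, and C9 is joined to C4. C4 and C3 share the double bond, and C3 bears a methyl group. In the other partner, C1 is the carbonyl carbon, doubly bonded to O6, and it bears a fluoromethyl group. As drawn, from left to right, this step is an allylboration of an aldehyde. What must change? C3-C1 forms, B8-O6 forms and C9-B8 breaks. You can also read from the drawing that C3-C4 drops to a single bond, O6-C1 drops to a single bond and C4-C9 rises to a double bond. At the transition state the reacting atoms form a ring of six atoms, in a boat.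

What would you expect from these structures alone? The forecaster reasoned that the two methoxy groups on B8 would make the boron a weaker Lewis acid, so that O6 would not bind tightly at the outset. It reasoned that the contact between O6 and B8 would still organise the ring and would advance before C3-C1. The forecaster thought that the fluoromethyl group would make C1 more electrophilic and should trim the barrier a little, while the methyl group on C3 should add a small cost. The forecaster argued that C3-C1 would have to be partly formed before C9-B8 let go, and it concluded that the transition state should be central. It expected one continuous descent behind the saddle and no intermediate, so that the path would run in one stage.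

Now take the path from the reactant end. Barriers are counted from the complex of the two partners; unless something else is named they are given in electronic energy, in the gas phase, at B3LYP-D3(BJ)/def2-SVP. The bond orders are of Wiberg's kind, in the IAO basis. Keep your eye on C3-C1, B8-O6 and C9-B8: 2% into the stretch of the path in which the bonds change, the electronic energy at B3LYP-D3(BJ)/def2-SVP in the gas phase stands at 5.5 kcal/mol above the complex of the two partners; C3-C1 is 2.89 Å long (bond order 0.03), B8-O6 is 2.23 Å long (0.14), C9-B8 is 1.61 Å long (0.91).

At boron, which bond moves sooner, B8-O6 or C9-B8? Along the path B8-O6 changes before C9-B8.

Where does the transition state lie? The transition state comes at 51% of the stretch of the path in which the bonds change. The blind forecast that the transition state would be central holds: the three forming and breaking bonds have made 41% of their change in bond order at the transition state, on average: by that measure (under 40% early, over 60% late) it is central; where it lies on the way, in per cent of the stretch, is another measure.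

Where does B8-O6 stand against C3-C1 at that saddle point? At the transition state, B8-O6 is further along than C3-C1. On the sequence of these two, the blind forecast that B8-O6 would change before C3-C1 along the path has the numbers leaning in its favour: they put B8-O6 ahead, though not by enough on every measure for a firm call.

How high is the saddle point? The climb comes out as an 18.6 kcal/mol barrier in electronic energy above the complex of the two partners at ωB97M-V/def2-TZVP//B3LYP-D3(BJ)/def2-SVP in the gas phase. Beside it stands a 15.2 kcal/mol barrier in electronic energy above the complex of the two partners at B3LYP-D3(BJ)/def2-SVP in the gas phase. The blind forecast of 12.0 kcal/mol for the barrier in electronic energy above the complex of the two partners at B3LYP-D3(BJ)/def2-SVP in the gas phase was 3.2 kcal/mol too low.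

Return to C3-C1, B8-O6 and C9-B8: 74% into the stretch of the path in which the bonds change, the electronic energy at B3LYP-D3(BJ)/def2-SVP in the gas phase stands at 4.3 kcal/mol above the complex of the two partners; C3-C1 is 1.90 Å long (bond order 0.72), B8-O6 is 1.43 Å long (0.94), C9-B8 is 2.07 Å long (0.28). At 74% of that stretch the path is not yet at its end: the energy there lies 38.4 kcal/mol above the minimum at the product end of the path. The calculation gives a -34.1 kcal/mol reaction energy in electronic energy between the minima at the two ends of the path at B3LYP-D3(BJ)/def2-SVP in the gas phase.

How many stages does the path have? The blind forecast that the path would run in one stage holds: the path runs in one stage.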